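The forecaster saw the drawn structures and the bonds that change, and it saw no number of the calculation. The reaction as drawn is `CC1=NC(=S)N(n2c(CCl)nc3ccccc3c2=O)C(=O)[C@H]1/N=N/c1ccc(C)c[c:4]1[O-:7].Fc1ccc([CH2:5][Br:3])cc1>>CC1=NC(=S)N(n2c(CCl)nc3ccccc3c2=O)C(=O)[C@H]1/N=N/c1ccc(C)c[c:4]1[O:7][CH2:5]c1ccc(F)cc1.[Br-:3]`. The change drawn is a halide displacement at carbon by an aryloxide.

On the left stand two partners, the substrate and the fluorobenzyl bromide. In the substrate, O7 carries the negative charge and stands on C4, a carbon of a benzene ring. The neighbouring ring carbon carries the azo link, and that link ties the benzene ring to a six-membered ring with a carbon-sulfur double bond. The chloromethyl group at the far end of the substrate is the same on both sides of the arrow. In the fluorobenzyl bromide, C5 is the methylene carbon between the fluorinated ring and Br3. As drawn, O7-C5 forms and C5-Br3 breaks. On the right, O7 is bonded to both C4 and C5, and bromide stands alone as an anion.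

The forecaster reasoned that O7 would attack C5 from the side opposite bromide. It reasoned that the charge on O7 would spread into the ring and the azo group, so that O7 should be a softer and weaker attacker than a simple aryl oxide. It expected this to raise the barrier. It argued that the ring beside C5 would conjugate with that carbon at the saddle point, and it judged bromide a good leaving group. Those two effects should work in the opposite direction. The forecaster expected C5-Br3 to be stretched at the saddle point and O7-C5 to stand above its final length. The forecaster guessed a number for the barrier and one for each of these two lengths.

The source of both energies and geometries is a neural network potential named OrbMol v2. The zero is the partners' complex, with gas-phase electronic energy, unless noted. The calculation shows a 17.0 kcal/mol barrier. The blind guess of 12.0 kcal/mol for the barrier was 5.0 kcal/mol too low. The path began from a single starting conformer.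

Wiberg bond orders and charges stem from GFN2-xTB. The optimised structure carries a bond order of 0.28 for O7-C5 at the saddle point and a bond order of 0.48 for C5-Br3. Beside them stands a bond order of 1.35 for C4-O7. The geometry around C5 has an angle O7-C5-Br3 of 164° in the transition state. Charge is the next question. The substrate has given up charge at the saddle point, and the fluorobenzyl bromide has taken up charge at the transition state.

The new bond shows O7-C5 at 1.45 Å at the path's product end and O7-C5 measuring 2.05 Å in the transition structure. The forecast of 2.02 Å for O7-C5 proved 0.03 Å too short. Next comes the bond to bromide, with a C5-Br3 separation of 1.98 Å at the reactant end and C5-Br3 measuring 2.50 Å at the transition state. The guess of 2.36 Å for C5-Br3 turned out 0.14 Å too short. The potential approximates ωB97M-V with def2-TZVPD.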